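Note to self, start from the drawing: `C[N+:1](C)([CH2:4][C:2](N1CCCC1)=[CH2:5])[O-:8]>>C[N:1](C)[O:8][CH2:5][C:2](N1CCCC1)=[CH2:4]`. As drawn, from left to right, this step is a [2,3]-Meisenheimer rearrangement of an allylic amine oxide.

On the left, N1 carries a formal plus charge and four substituents: two methyl groups, O8 with a formal minus charge, and the methylene C4. The two formal charges sit on neighbouring atoms, and the molecule as a whole is neutral. C4 is joined to C2, an alkene carbon. C2 bears the nitrogen of a pyrrolidine ring, five-membered with that nitrogen counted, and a double bond to the terminal methylene C5. Read along the chain, O8, N1, C4, C2 and C5 are five atoms in a row, with O8 and C5 at the two ends. C5-O8 forms between those ends, and C4-N1 breaks. C5-C2 drops to a single bond, and C2-C4 rises to a double bond. On the right, C5 is a methylene bound to O8 and C2, and C4 is the new terminal methylene on C2. N1 is uncharged and bears the two methyl groups and O8, and O8 is uncharged as well.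

The two barriers are taken from the reactant at its lowest located minimum; one level serves throughout, B3LYP-D3(BJ)/def2-SVP, for geometries and harmonic frequencies too; free energies are for an ideal gas at 1 atm, 298.15 K; in this class one molecule passes through the saddle point. To reach a free energy of activation the electronic barrier is corrected for zero-point energy, for thermal enthalpy and, through minus the temperature times its change, for entropy. This step's barrier goes from 16.4 kcal/mol in electronic energy to 13.9 kcal/mol in free energy: by -2.5 kcal/mol. The entropy term alone comes to -0.4 kcal/mol: a single molecule keeps its translation and nearly all its rotation on the way to the saddle point. Counted over 91 of the class's steps, the correction has a median of -1.2 kcal/mol; the middle four fifths reach from -2.1 kcal/mol to -0.3 kcal/mol; the step told here lies under that range. Expect a further step's barrier in free energy to be its electronic barrier less 1.2 kcal/mol, with a margin of 0.9 kcal/mol, as in at least four of five counted steps of the class. Checked on this step itself: 15.2 kcal/mol from the rule, 13.9 kcal/mol from the calculation, a distance of 1.3 kcal/mol, outside the margin. This step's electronic barrier is better taken from ωB97M-V/def2-TZVP, which on the same geometries gives 27.7 kcal/mol.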